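Consider first what the drawn structures carry on their reacting atoms. In `O=[C:1]=[C:2](F)F`, C1 bears the oxygen and is doubly bonded to C2, and C2 bears two fluorine atoms. In `FC(F)(F)C[C:4]#[CH:8]`, C4 and C8 are joined by a triple bond; C8 is the terminal carbon and bears a hydrogen, while C4 bears a methylene group that links it to a trifluoromethyl group. The reaction as drawn is `O=[C:1]=[C:2](F)F.FC(F)(F)C[C:4]#[CH:8]>>O=[C:1]1[C:2](F)(F)[CH:8]=[C:4]1CC(F)(F)F`. Here C2 is joined to C8 and C1 to C4, so two bonds form, C2-C8 and C1-C4, and a four-membered ring closes. C2-C1 drops to a single bond, and the product is drawn with a double bond at C4-C8. The two fluorine atoms stay on C2, and the methylene group with its trifluoromethyl group stays on C4. As drawn, from left to right, this step is a [2+2] cycloaddition of a ketene with an alkyne to a cyclobutenone.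

The saddle point of this step and the minima on both sides of it were optimised at B3LYP-D3(BJ)/def2-SVP. Every other level in this discussion is a single point on those geometries: B3LYP-D3(BJ)/6-31G(d) and M06-2X/6-31G(d). The discussion concerns this one saddle point at these three levels, and it makes no claim about which level is right. How high is the barrier of this step? How far does that number differ from one level to the next? What does the reaction energy come to at each level?

Unless the sentence names something else, read every energy as electronic energy at B3LYP-D3(BJ)/def2-SVP in the gas phase and every barrier as measured from the complex of the two partners. Begin with the level that differs from the geometry's own level in the basis set alone. Going from B3LYP-D3(BJ)/def2-SVP to B3LYP-D3(BJ)/6-31G(d)//B3LYP-D3(BJ)/def2-SVP, in electronic energy in the gas phase, lowers the barrier, counted from the complex of the two partners, by 1.8 kcal/mol. Next comes the level that differs from it in both functional and basis set. Going from B3LYP-D3(BJ)/def2-SVP to M06-2X/6-31G(d)//B3LYP-D3(BJ)/def2-SVP, in electronic energy in the gas phase, moves the barrier, counted from the complex of the two partners, by 0.9 kcal/mol: the two values count as about the same. The barriers themselves come now, in the same order of levels, behind the value at the geometry's own level. The barrier in electronic energy above the complex of the two partners in the gas phase, always with the saddle point and the minima on both sides as optimised at B3LYP-D3(BJ)/def2-SVP, comes to 10.0 kcal/mol at B3LYP-D3(BJ)/def2-SVP, 8.2 kcal/mol at B3LYP-D3(BJ)/6-31G(d) and 10.9 kcal/mol at M06-2X/6-31G(d).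

Now the reaction energies, taken in that order again. The product at the end of the path is `O=C1C(CC(F)(F)F)=CC1(F)F`. For its formation in this step the calculation arrives at a reaction energy that comes to -68.8 kcal/mol between the minima at the two ends of the path, in electronic energy at B3LYP-D3(BJ)/def2-SVP in the gas phase. The first single-point level brings a reaction energy that comes to -71.2 kcal/mol between the minima at the two ends of the path, in electronic energy at B3LYP-D3(BJ)/6-31G(d)//B3LYP-D3(BJ)/def2-SVP in the gas phase. The second brings a reaction energy that comes to -72.4 kcal/mol between the minima at the two ends of the path, in electronic energy at M06-2X/6-31G(d)//B3LYP-D3(BJ)/def2-SVP in the gas phase.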